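Two new bonds have to be made in `C[C:6]1=[N+:7]([O-:2])CCC1.CS[C:4]#[C:8]C>>CS[C:4]1=[C:8](C)[C@:6]2(C)CCC[N:7]2[O:2]1`: C6-C8 and O2-C4. No bond breaks as drawn. C6-N7 drops to a single bond, and C8-C4, a triple bond in `C[C:8]#[C:4]SC`, stands as a double bond in `CS[C:4]1=[C:8](C)[C@:6]2(C)CCC[N:7]2[O:2]1`. In `C[C:6]1=[N+:7]([O-:2])CCC1`, C6 carries a methyl group and is doubly bonded to N7, which bears the positive charge and holds O2, the negative end. In `C[C:8]#[C:4]SC`, C4 carries the methylthio group and C8 a methyl group. O2 thus ends on the carbon that carries sulfur, and C6 on the carbon that carries the methyl group. C6 then has four single bonds: to its methyl group, to a ring methylene, to N7 and to C8. N7 and O2 are both neutral in `CSC1=C(C)[C@]2(C)CCCN2O1`. As drawn, from left to right, this step is a 1,3-dipolar cycloaddition of a nitrone to an alkyne.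

The saddle point and the minima on both sides were optimised at B3LYP-D3(BJ)/def2-SVP, and each further level is a single point on those geometries. At the saddle point, the reacting atoms form a ring of five atoms. How high is the barrier of this step, and how far does the number differ from level to level? What happens to the reaction energy across the same levels? The level is B3LYP-D3(BJ)/def2-SVP in the gas phase and the energies are given in electronic energy, unless something else is named; a barrier is counted from the separated molecules. The calculation finds a barrier in electronic energy above the separated molecules at B3LYP-D3(BJ)/def2-SVP in the gas phase that comes to 9.4 kcal/mol. The first single point yields a barrier in electronic energy above the separated molecules at B3LYP-D3(BJ)/6-31G(d)//B3LYP-D3(BJ)/def2-SVP in the gas phase that comes to 9.0 kcal/mol. The second yields a barrier in electronic energy above the separated molecules at PBE0-D3(BJ)/def2-SVP//B3LYP-D3(BJ)/def2-SVP in the gas phase that comes to 8.7 kcal/mol. Next stands a barrier in electronic energy above the separated molecules at ωB97M-V/def2-TZVP//B3LYP-D3(BJ)/def2-SVP in the gas phase that comes to 14.9 kcal/mol. The fourth single point yields a barrier in electronic energy above the separated molecules at ωB97X-D/6-311+G(d,p)//B3LYP-D3(BJ)/def2-SVP in the gas phase that comes to 15.5 kcal/mol.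

Now the reaction energies, for the same step from the two reactants to `CSC1=C(C)[C@]2(C)CCCN2O1`. The optimisation itself comes with a reaction energy of -44.3 kcal/mol in electronic energy between the separate, relaxed molecules of the two sides at B3LYP-D3(BJ)/def2-SVP in the gas phase. The first single point yields a reaction energy of -46.2 kcal/mol in electronic energy between the separate, relaxed molecules of the two sides at B3LYP-D3(BJ)/6-31G(d)//B3LYP-D3(BJ)/def2-SVP in the gas phase. The second yields a reaction energy of -50.3 kcal/mol in electronic energy between the separate, relaxed molecules of the two sides at PBE0-D3(BJ)/def2-SVP//B3LYP-D3(BJ)/def2-SVP in the gas phase. The third yields a reaction energy of -46.4 kcal/mol in electronic energy between the separate, relaxed molecules of the two sides at ωB97M-V/def2-TZVP//B3LYP-D3(BJ)/def2-SVP in the gas phase. The fourth yields a reaction energy of -44.2 kcal/mol in electronic energy between the separate, relaxed molecules of the two sides at ωB97X-D/6-311+G(d,p)//B3LYP-D3(BJ)/def2-SVP in the gas phase.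

What remains is the shift of each barrier against the level of the geometry, taken in the same order. For the first single point, from B3LYP-D3(BJ)/def2-SVP to B3LYP-D3(BJ)/6-31G(d)//B3LYP-D3(BJ)/def2-SVP the barrier, counted from the separated molecules, moves by 0.4 kcal/mol, which counts as about the same; both barriers are in electronic energy in the gas phase. For the second, from B3LYP-D3(BJ)/def2-SVP to PBE0-D3(BJ)/def2-SVP//B3LYP-D3(BJ)/def2-SVP the barrier, counted from the separated molecules, moves by 0.7 kcal/mol, which counts as about the same; both barriers are in electronic energy in the gas phase. For the third, from B3LYP-D3(BJ)/def2-SVP to ωB97M-V/def2-TZVP//B3LYP-D3(BJ)/def2-SVP the barrier, counted from the separated molecules, rises by 5.5 kcal/mol; both barriers are in electronic energy in the gas phase. For the fourth, from B3LYP-D3(BJ)/def2-SVP to ωB97X-D/6-311+G(d,p)//B3LYP-D3(BJ)/def2-SVP the barrier, counted from the separated molecules, rises by 6.1 kcal/mol; both barriers are in electronic energy in the gas phase.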